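What exactly comes apart when this cyclobutanone with a furan ring on it breaks up, and how high is the barrier?

Look at the groups in the reaction as drawn: `O=[C:3]1[CH2:8][C@H:4](c2ccco2)[CH2:2]1>>O=[C:3]=[CH2:8].c1coc([CH:4]=[CH2:2])c1`. C3 carries the carbonyl oxygen, C4 carries the furan ring, and C2 and C8 are methylene groups, each bonded to both C3 and C4. As drawn, from left to right, this step is a [2+2] cycloreversion of a cyclobutanone to a ketene and an alkene.

The reactant, `O=[C:3]1[CH2:8][CH:4](c2ccco2)[CH2:2]1`, has one four-membered ring made only of carbon, with the ketone as part of that ring and the furan ring as a substituent on it. Going round from the carbonyl carbon, the atoms run C3, C8, C4, C2 and back to C3. C3 and C4 therefore stand across the ring from each other, with no bond between them. The furan ring is joined to C4 through the ring carbon next to its oxygen. C4 also has one hydrogen and is not a stereocentre: its stereo mark in the reaction drawing arises only from the labels.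

Two bonds break: C8-C4 and C2-C3. These are opposite sides of the ring, so it is cut into two fragments of two carbons each, C3 with C8 and C4 with C2. No bond forms between atoms that were apart in the reactant, and the furan ring is drawn the same on both sides of the arrow. C8-C3 rises to a double bond, giving the ketene `[CH2:8]=[C:3]=O`, in which C3 now bears two double bonds, one to oxygen and one to C8. C4-C2 rises to a double bond, giving `[CH2:2]=[CH:4]c1ccco1`, a vinyl group on the furan ring, in which C4 now bears the furan ring and one hydrogen, and C2 bears two hydrogens.

Counted from the reactant at its lowest located minimum; in this class one molecule passes through the saddle point; all at B3LYP-D3(BJ)/def2-SVP in the gas phase, the geometries and harmonic frequencies too. Vibrations keep half a quantum each even at absolute zero: the zero-point energy; its change on the way to the saddle point goes into the barrier. In electronic energy 37.8 kcal/mol, with zero-point energy 35.5 kcal/mol: this reaction's correction comes to -2.3 kcal/mol. In the 44 reactions counted for this class the median correction is -2.2 kcal/mol, four in five from -2.6 kcal/mol to -2.0 kcal/mol. For a further reaction of the class: its electronic barrier less 2.2 kcal/mol, margin 0.4 kcal/mol: enough in at least four of five counted reactions. 37.8 kcal/mol less 2.2 kcal/mol leaves 35.6 kcal/mol; computed: 35.5 kcal/mol; the gap, 0.1 kcal/mol, lies inside the margin.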